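The question asks which bonds change in `C[CH:7]([CH3:1])[S@@:2](C)=[N:6]C(=O)c1ccc(F)cc1>>C[CH:7]=[CH2:1].C[S:2][NH:6]C(=O)c1ccc(F)cc1`, how high the barrier of this step stands, and what to allow for on a next step of its class. In the reactant, S2 bears three groups as drawn: a methyl group, an isopropyl group attached through C7, and N6, to which it is drawn with a double bond. C7 is the central carbon of that isopropyl group and carries one hydrogen and two methyl groups. One of these methyl groups is C1, and H1 is one of the three hydrogens on C1. N6 carries an acyl group, a benzoyl group with fluorine para to the carbonyl carbon.

The step drawn here, read from left to right, is a syn elimination of a sulfilimine over five centres, the nitrogen taking the beta hydrogen, giving an alkene and a sulfenamide.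

Read along the bonds, the chain H1, C1, C7, S2, N6 holds the five reacting atoms. The H1-C1 bond breaks and the H1-N6 bond forms, so H1 leaves carbon for nitrogen. The C7-S2 bond breaks, and this divides the molecule into two products. One is the alkene `[CH2:1]=[CH:7]C`, in which C1-C7 rises to a double bond; C1 now bears two hydrogens, and C7 bears one hydrogen and the remaining methyl group. The other is the sulfenamide `C[S:2][NH:6]C(=O)c1ccc(F)cc1`, in which S2 now bears only its methyl group and N6, joined to N6 by a bond drawn single, and N6 now bears the former H1 beside its acyl group.

The geometries come from B3LYP-D3(BJ)/def2-SVP; the barriers, electronic energies in the gas phase, count from the reactant at its lowest located minimum. 33.6 kcal/mol at M06-2X/def2-TZVP, 34.5 kcal/mol at ωB97M-V/def2-TZVP: this step's barrier moves by +0.9 kcal/mol between the two. Computed alike, 95 steps of its class show a median move of +1.2 kcal/mol; eight of ten moves range from +0.8 kcal/mol to +1.6 kcal/mol: this step lies inside that span. On a next step computed alike the M06-2X/def2-TZVP barrier and the class's median together estimate the barrier that ωB97M-V/def2-TZVP would give, allowance 0.4 kcal/mol: eight of ten or more of the counted steps lay inside. Left as they are, this step's two barriers are 0.9 kcal/mol apart; the sum with the median is 34.8 kcal/mol, 0.3 kcal/mol the distance left: within the allowance. This step is not among the 95 steps counted.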